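Question: for the step `c1(-c2noc(CN3CCN[C@@H:8](C3)C)n2)ccccc1.c1cc2c(C(=O)[N:9](C2=O)[O:4])cc1>>c1ccc(-c2nc(CN3C[C:8](C)NCC3)on2)cc1.c12C(=O)[N:9]([OH:4])C(=O)c1cccc2`, which bonds change, how long are they at the saddle point, and how high does the barrier lie?

The substrate `N1CCN(Cc2nc(no2)-c2ccccc2)C[C@H:8]1C` has a ring of six members, two of them nitrogen atoms. One nitrogen carries a methylene group tied to a five-membered ring of two nitrogens and one oxygen, and that ring bears a phenyl group. The other nitrogen bears a hydrogen and is bonded to C8. C8 also carries a methyl group, a ring methylene and H8.

The phthalimide oxyl `c12C([N:9](C(c2cccc1)=O)[O:4])=O` has a five-membered ring fused to a benzene ring. Its nitrogen N9 stands between two carbonyl groups and carries O4, drawn as the radical oxygen.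

Comparing the two sides of the drawing, H8-O4 forms and C8-H8 breaks. On the product side C8 carries the methyl group, the ring methylene and the ring nitrogen, and O4 carries the former H8 as a hydroxyl group on N9. As drawn, the step is a hydrogen atom transfer to the phthalimide N-oxyl radical.

How long are the two bonds to H8 at the saddle point? The substrate has C8-H8 of length 1.10 Å in the path's first minimum, and the saddle point shows H8-O4 at 1.35 Å and C8-H8 at 1.26 Å in the transition structure. In the product `c1ccc2C(=O)[N:9](C(c2c1)=O)[OH:4]` the computation finds H8-O4 of length 0.99 Å in the path's last minimum.

N9-O4 is drawn as a single bond on both sides. What do its computed lengths say? The optimised structures have an N9-O4 length of 1.25 Å at the reactant end of the path, N9-O4 measuring 1.32 Å at the saddle point and N9-O4 measuring 1.36 Å at the path's product end.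

How high does the barrier lie? For the energies, gas-phase electronic energy is meant, counted from the two partners' complex. A neural network potential named OrbMol v2 provided both geometries and energies. The potential imitates ωB97M-V/def2-TZVPD. A small network taught on like steps at the potential's target DFT level adjusted the electronic energies and left the geometries unchanged. The step has a barrier of 15.9 kcal/mol. A single arrangement and conformer of the partners was followed, and a lower one may exist.

And how do the two sides of the step compare? The calculation arrives at an energy change of 4.8 kcal/mol from start to end of the path, the products staying together as one complex. Electronic energies contain no zero-point energy, while a hydrogen moves in this step. The saddle point lies below the separated partners.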